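How does the step `O=C(C(F)(F)F)/[CH:4]=[S+:5]/[O-:7].COC(=O)[C:8]#[C:9]C(F)(F)F>>COC(=O)[C:8]1=[C:9](C(F)(F)F)[O:7][S:5][C@H:4]1C(=O)C(F)(F)F` run, from its drawn structures to its transition state and its energy?

The ring in which the bonds change has five atoms: C4, S5, O7, C9 and C8. The step drawn here, read from left to right, is a 1,3-dipolar cycloaddition of a sulfine (a thiocarbonyl oxide) to an alkyne. This sulfine has two forms, and this step starts from the one with the larger group on carbon across from the oxygen; its barrier and reaction energy count from that form alone. In this step, partner A is `O=C(/[CH:4]=[S+:5]/[O-:7])C(F)(F)F`, which bears C4, S5 and O7, and partner B is `COC(=O)[C:8]#[C:9]C(F)(F)F`, which bears C8 and C9.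

In partner A, S5 stands between C4 and O7, so these two end atoms are the ones that reach the alkyne carbons. As drawn, S5 bears a positive formal charge and O7 a negative one, and in the product both are neutral. C4 carries a hydrogen and a carbonyl group with a trifluoromethyl group on it. In partner B, C8 carries the ester group and C9 a trifluoromethyl group.

Two bonds form: C4-C8 and O7-C9. C4-S5 drops to a single bond. C8-C9, a triple bond as drawn, is a double bond in the product. How long are the two new bonds at the transition state, and does one of them run ahead of the other?

The optimised structure has 2.34 Å for C4-C8 and 1.99 Å for O7-C9 at the transition state. The finished ring has C4-C8 at 1.51 Å at the product end of the path and O7-C9 at 1.34 Å. Charges are IAO charges and bond orders are Wiberg bond orders in the IAO basis, at B3LYP-D3(BJ)/def2-SVP. Measured that way, C4-C8 has made 27% of its change in bond order at the transition state, and O7-C9 has made 32% of its change in bond order. Of the pair, at the transition state, O7-C9 and C4-C8 are about equally far along, with a synchronicity of 0.93 at the transition state. The remaining ring bonds carry a bond order of 1.35 for C4-S5 at the transition state, a bond order of 2.37 for C8-C9 and a bond order of 1.18 for S5-O7. Where does this point lie on the path? On average the two forming bonds stand at 29% of their change in bond order, and the transition state is early.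

Which partner gives electrons? Among the frontier orbitals, the gap from the HOMO of partner A to the LUMO of partner B at B3LYP-D3(BJ)/def2-SVP, 6.1 eV, is larger than the gap from the HOMO of partner B to the LUMO of partner A at B3LYP-D3(BJ)/def2-SVP, 4.3 eV. In the charges of the two partners, partner A has given up 0.03 e of charge at the transition state, and partner B has taken up 0.03 e of charge at the transition state.

How high is the climb, and where does the step end? The setting, unless another is named: electronic energy, ωB97M-V/def2-TZVP//B3LYP-D3(BJ)/def2-SVP, the gas phase, with a barrier measured from the complex of the two partners. The calculation gives a 23.6 kcal/mol barrier above the complex of the two partners, in electronic energy at ωB97M-V/def2-TZVP//B3LYP-D3(BJ)/def2-SVP in the gas phase. The step ends, in the same calculation, with a reaction energy of -53.2 kcal/mol between the minima at the two ends of the path, in electronic energy at ωB97M-V/def2-TZVP//B3LYP-D3(BJ)/def2-SVP in the gas phase.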